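How high is the barrier of the step `CCC[Si:5](C)(C)[CH2:7][C:2]#[N:3]>>CCC[Si:5](C)(C)[N:3]=[C:2]=[CH2:7]`, and what do the changing bonds look like at its transition state?

The forecaster could see the two structures, the bonds that change, the level, the medium and the question; it could see no number of the calculation. As drawn, from left to right, this step is a 1,3 shift of silicon from carbon to nitrogen in alpha-silyl nitriles. In the reactant Si5 carries a propyl group, two methyl groups and C7. C7 is a methylene carbon joined to the cyano carbon C2, and C2 is triple-bonded to N3. In the product Si5 stands on N3 and keeps its propyl group and its two methyl groups, while C2 is drawn with a double bond to C7 and a double bond to N3. Si5-C7 breaks and Si5-N3 forms in the same step. C7-C2 gains double-bond character, and C2-N3 is drawn triple on the left and double on the right.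

The forecaster reasoned that silicon would readily accept a fifth ligand, so that the migrating silyl group could bridge C7 and N3. The forecaster judged that the alkyl groups on silicon would neither strongly stabilize nor destabilize that bridged silicon, and it reasoned that the barrier should be that of an unassisted shift. The forecaster expected the breaking silicon-carbon bond to be stretched well beyond its normal length. It expected the forming silicon-nitrogen bond to be still long at that point. The forecaster concluded that the transition state would be central because both partial bonds should be comparably developed.

The answer starts with the geometry, and the breaking bond comes up for inspection now. The optimised reactant has Si5-C7 measuring 1.93 Å at the reactant end of the path. Further along the path, the optimised structure has Si5-C7 measuring 2.56 Å at the transition state. The forecast of 2.25 Å for Si5-C7 was 0.31 Å too short.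

Now the forming bond, beginning from the far end of the path. The optimised product has Si5-N3 measuring 1.77 Å at the product end of the path. The saddle point of the calculation shows Si5-N3 measuring 2.24 Å at the transition state. The forecast of 2.05 Å for Si5-N3 was 0.19 Å too short.

How far has each bond come at that point? Bond orders are Wiberg bond orders in the IAO basis and charges are IAO charges, at B3LYP-D3(BJ)/def2-SVP. The calculated structure carries Si5-C7 with a bond order of 0.20 at the transition state and Si5-N3 with a bond order of 0.22. The two bonds of the carbon-carbon-nitrogen chain appear there as C7-C2 with a bond order of 1.36 and C2-N3 with a bond order of 2.30. Measured against the whole path, Si5-C7 stands at 78% of its change in bond order, while Si5-N3 stands at 25% of its change in bond order. The two forming and breaking bonds have made 51% of their change in bond order on average, and the structure has a synchronicity of 0.49 at the transition state. At the transition state, Si5-C7 is further along than Si5-N3, and along the path Si5-C7 changes before Si5-N3. The path runs in one stage. On the position of the transition state along the path, the blind forecast that the transition state would be central holds: the transition state is central.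

The charges on the two atoms that become bonded can be read in the same way. For silicon the calculation sets a charge of 1.11 e on Si5 at the reactant end of the path against a charge of 1.25 e on Si5 at the transition state. For nitrogen it sets a charge of -0.26 e on N3 at the reactant end of the path against a charge of -0.39 e on N3 at the transition state.

That leaves the energy of the step. What follows is free energy (harmonic, 1 atm) at ωB97M-V/def2-TZVP on geometries from B3LYP-D3(BJ)/def2-SVP in the gas phase, with each barrier counted from the minimum at the reactant end of the path, wherever nothing else is named. The two ends of the path are separated by a reaction energy that comes to 7.6 kcal/mol between the minima at the two ends of the path, in free energy (harmonic, 1 atm) at ωB97M-V/def2-TZVP//B3LYP-D3(BJ)/def2-SVP in the gas phase. For the climb itself, the calculation reports that level after level on the same structures (the saddle point and the minima on both sides, from B3LYP-D3(BJ)/def2-SVP), the barrier in free energy (harmonic, 1 atm) above the minimum at the reactant end of the path in the gas phase reads 54.2 kcal/mol at B3LYP-D3(BJ)/def2-SVP, 51.9 kcal/mol at B3LYP-D3(BJ)/def2-TZVP, 50.9 kcal/mol at M06-2X/def2-TZVP, 53.4 kcal/mol at PBE0-D3(BJ)/def2-SVP and 51.9 kcal/mol at ωB97M-V/def2-TZVP. The blind forecast of 36.0 kcal/mol for the barrier in free energy (harmonic, 1 atm) above the minimum at the reactant end of the path at ωB97M-V/def2-TZVP//B3LYP-D3(BJ)/def2-SVP in the gas phase was 15.9 kcal/mol too low.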